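As drawn, an acetoxymethyl group sits next to one reacting atom and a methyl group on the other: `CC(=O)OC[C:5](/[CH:7]=[CH:4]\[CH:1]=[CH:6]\C)=[C:8]=O>>CC(=O)OC[C:5]1=[CH:7][CH:4]=[CH:1][C@@H:6](C)[C:8]1=O`. The step drawn here, read from left to right, is a six-electron ring closure of a dienylketene to a cyclohexa-2,4-dienone. C8 is the ketene carbon, doubly bonded to its oxygen and to C5. C5 carries the acetoxymethyl group, a methylene bearing the acetate ester, and a single bond to C7. From C7 runs a chain of four carbons with two double bonds, C7-C4 and C1-C6, joined through the single bond C4-C1. C5 and C1 stand cis across C7-C4, and C4 and the methyl group stand trans across C1-C6. C6 ends the chain with one hydrogen and the methyl group. C8-C6 forms and closes a six-membered ring. C8-C5, C7-C4 and C1-C6 each drop to a single bond, while C5-C7 and C4-C1 each rise to a double bond. In the product `CC(=O)OC[C:5]1=[CH:7][CH:4]=[CH:1][C@@H:6](C)[C:8]1=O`, C8 is a ring ketone carbon and C6 is a stereocentre, bearing hydrogen, the methyl group and ring bonds to C1 and C8. Electronic energies in the gas phase, barriers from the reactant at its lowest located minimum; both levels on geometries from B3LYP-D3(BJ)/def2-SVP. -0.5 kcal/mol: by so much this step's barrier moves from M06-2X/def2-TZVP, 12.1 kcal/mol, to ωB97M-V/def2-TZVP, 11.6 kcal/mol. Of its class 115 steps are computed alike: for them that move has a median of -0.7 kcal/mol, and eight of ten lie between -1.1 kcal/mol and -0.4 kcal/mol: this step lies inside that span. For a next step of this class computed alike, add the class's median to its barrier at M06-2X/def2-TZVP and allow 0.4 kcal/mol either way for the barrier at ωB97M-V/def2-TZVP: of the steps counted, eight of ten or more bear that out. This step's own barriers, 12.1 kcal/mol at M06-2X/def2-TZVP and 11.6 kcal/mol at ωB97M-V/def2-TZVP, differ by 0.5 kcal/mol; with the median added the sum reads 11.4 kcal/mol and misses by 0.2 kcal/mol: within the allowance. None of the 115 steps counted is this step.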